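How high is the barrier in this step? Turn to the drawing: `CC1=CC(=O)C[C@]2(C)CC[C@H]([C:1](C)=[O:6])C[C@]12O.[IrH+:3]<-1<-2<-3<-4<-5(<-[c]6([c-]1([c]4(C)[c]2(C)[c]36C)C)C)[O:4]CC[NH:5]5C>>CC1=CC(=O)C[C@]2(C)CC[C@H]([C@@H:1](C)[OH:6])C[C@]12O.[Ir+:3]<-1<-2<-3<-45(<-[c]6(C)[c]4(C)[c]1([c]2([c-]63C)C)C)[N:5](C)CC[O:4]5`. A neural network potential named OrbMol v2 gave the coordinates and energies. What sits on the metal? At the start Ir3 carries pentamethylcyclopentadienyl and an amino alkoxide. You see H3 on Ir3, and N5 carries a methyl and H5. A two-carbon chain joins N5 to O4, closing a five-membered ring with Ir3. In the partner, the ketone carbon C1 holds O6, a methyl and a carbon of a six-membered ring, and that ring is fused to a second six-membered ring bearing an enone. The whole is neutral, as the charges drawn on the metal and on its ring cancel. This is one step of the cycle, from a complex taken as formed. At the start and at the end the two molecules form a single complex. The change drawn is a transfer of two hydrogens, one from iridium and one from nitrogen, to a carbonyl group. As drawn, C1-H3 and O6-H5 form, and Ir3-H3 and N5-H5 break.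

The forecaster was given the drawing, the kind of step, the method and a note on the starting form, and no number. The forecaster pictured the ketone docking in the outer sphere, with O6 taking a hydrogen bond from N5-H5 while C1 sat beneath H3. The saturated metal needed no open site, so it judged the passage concerted but uneven, through a six-membered ring of atoms, with the hydride leading and the proton following as charge built on O6. It judged that the electron-rich ring and the anionic alkoxide made H3 strongly hydridic, which argued for a modest barrier, even though the ketone was only moderately electrophilic and its branched ring neighbour added some steric cost. The remote enone and tertiary hydroxyl seemed to matter little, and only the contact from N5-H5 to O6 was there to support the growing separation of charge. For the end of the step, it reasoned that N5 and O4 would donate electrons to make up much of the shortfall at the metal, while the strong new bonds failed to pay in full for the lost carbonyl pi bond and metal hydride, leaving the step mildly uphill. It expected that uphill energy to place the top of the barrier somewhat towards the final form, with the hydride still well short of a full bond to C1 and Ir3-H3 stretched only a little.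

OrbMol v2 was fitted to ωB97M-V/def2-TZVPD; a small network trained at that level on like steps corrected its electronic energies. Turn now to the energies. Gas-phase electronic energy is meant, counted from the starting minimum. This step has a barrier that comes to 18.5 kcal/mol. One arrangement and conformer of the partners was followed, and a lower one is not ruled out. The forecast of 9.0 kcal/mol for the barrier lay 9.5 kcal/mol too low. What about the end of the step? The second minimum sits 1.7 kcal/mol above the first. Zero-point energy is left out of the electronic energies. On end minus start the forecaster said 5.0 kcal/mol, which is 3.3 kcal/mol too high.

How far has each hydrogen travelled? At the transition state the hydride lies nearer to carbon than to the metal but still bridges both, and the proton is on the move. Ir3-H3 is 1.60 Å in the starting form and 1.93 Å at the top of the barrier. The forecast of 1.71 Å for Ir3-H3 at the saddle point lay 0.22 Å too short. At the top of the barrier C1-H3 is 1.24 Å, in the final form 1.10 Å. On C1-H3 at the transition state the forecaster gave 1.60 Å, which is 0.36 Å too long. N5-H5 runs from 1.02 Å in the starting form to 1.15 Å at the top of the barrier, and the angle N5-H5-O6 is 170° at the top of the barrier. In the final form O6-H5 stands at 0.98 Å. The saddle-point length of O6-H5 is left out, as the method fixes it less well. And the heavy atoms? O6-C1 is 1.22 Å in the starting form, 1.33 Å at the top of the barrier and 1.42 Å in the final form. Ir3-N5 runs from 2.15 Å through 2.10 Å at the top of the barrier to 1.97 Å. Ir3-O4 is 2.08 Å in the starting form, 2.02 Å at the top of the barrier and 1.96 Å in the final form.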